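`CCC[C@@H:8](C)/[CH:2]=[CH:1]\[CH:3]=[CH2:7]`

Two bonds to hydrogen carry this step: H8-C8 breaks and H8-C7 forms. H8 begins on C8, the carbon that holds the methyl and the propyl group, and it ends on C7, the methylene end of the diene. The reactant is `CCC[C@@H:8](C)/[CH:2]=[CH:1]\[CH:3]=[CH2:7]` and the product is `CCC/[C:8](C)=[CH:2]\[CH:1]=[CH:3]/[CH3:7]`. Between C8 and C7 lies the chain C2, C1, C3, and the drawn double bonds move along it in the same step. C8-C2 rises to a double bond and C1-C3 rises to a double bond. C2-C1 drops to a single bond and C3-C7 drops to a single bond. What comes out is again a conjugated diene, now with C8 as one of its alkene carbons and C7 as a methyl group.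

How high is the climb for moving H8 across, and what does the product return? For the energies, the level is B3LYP-D3(BJ)/def2-SVP in the gas phase and the energies are given in electronic energy, unless something else is named; a barrier is counted from the reactant at its lowest located minimum. The saddle point and the minima on both sides were optimised at this level, and each other level is a single point on those structures. At the geometry's own level the calculation finds a 36.8 kcal/mol barrier in electronic energy above the reactant at its lowest located minimum at B3LYP-D3(BJ)/def2-SVP in the gas phase. From reactant to product there is a reaction energy in electronic energy between the separate, relaxed molecules of the two sides at B3LYP-D3(BJ)/def2-SVP in the gas phase that comes to -4.6 kcal/mol.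

What do the other two levels say of the same step? Next in line stands a 35.8 kcal/mol barrier in electronic energy above the reactant at its lowest located minimum at PBE0-D3(BJ)/def2-TZVP//B3LYP-D3(BJ)/def2-SVP in the gas phase. Beside it comes a reaction energy in electronic energy between the separate, relaxed molecules of the two sides at PBE0-D3(BJ)/def2-TZVP//B3LYP-D3(BJ)/def2-SVP in the gas phase that comes to -4.5 kcal/mol. The third level yields a 40.2 kcal/mol barrier in electronic energy above the reactant at its lowest located minimum at ωB97X-D/def2-TZVP//B3LYP-D3(BJ)/def2-SVP in the gas phase. Its companion is a reaction energy in electronic energy between the separate, relaxed molecules of the two sides at ωB97X-D/def2-TZVP//B3LYP-D3(BJ)/def2-SVP in the gas phase that comes to -3.6 kcal/mol. As for the shift against the geometry's own level, going from B3LYP-D3(BJ)/def2-SVP to ωB97X-D/def2-TZVP//B3LYP-D3(BJ)/def2-SVP, in electronic energy in the gas phase, raises the barrier, counted from the reactant at its lowest located minimum, by 3.4 kcal/mol.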